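Read as drawn, the reactant `C[Si](C)(C)/[CH:8]=[CH:7]/[O:6][CH2:3]/[CH:2]=[CH:9]\C` is an allyl vinyl ether. O6 links the methylene carbon C3 to the vinyl carbon C7. The trimethylsilyl group sits on C8, the outer carbon of the vinyl unit, and a methyl group sits on C9, the outer carbon of the allyl unit. C2 and C7 carry only hydrogen besides their neighbours in the chain. In the product `C[Si](C)(C)[C@@H:8]([C@@H:9](C)[CH:2]=[CH2:3])[CH:7]=[O:6]` the silyl-bearing C8 and the methyl-bearing C9 are joined, both have become stereocentres, C7 and O6 make up an aldehyde, and C2 and C3 make up a terminal vinyl group.

The bookkeeping can be taken straight from the two drawings. C8-C9 forms. O6-C3 breaks. C7-O6 rises to a double bond and C3-C2 rises to a double bond, while C8-C7 drops to a single bond and C2-C9 drops to a single bond. At the saddle point the six reacting atoms make up a ring of six atoms, and the calculation locates it in a chair shape.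

How high is the barrier of this rearrangement, and how does the number depend on the level at which the energy is evaluated? The saddle point and the minima on both sides were optimised once, and every other level enters as a single point on those structures. On conventions: the level is B3LYP-D3(BJ)/def2-SVP in the gas phase and the energies are given in electronic energy, unless something else is named; a barrier is counted from the reactant at its lowest located minimum.

For this one silyl-substituted case, the barrier in electronic energy above the reactant at its lowest located minimum in the gas phase, always with the saddle point and the minima on both sides as optimised at B3LYP-D3(BJ)/def2-SVP, comes to 28.1 kcal/mol at B3LYP-D3(BJ)/def2-SVP, 32.8 kcal/mol at ωB97X-D/6-311+G(d,p) and 34.3 kcal/mol at ωB97X-D/def2-TZVP.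

The reaction energies deserve a separate look. The geometry's own level yields a reaction energy of -15.3 kcal/mol in electronic energy between the separate, relaxed molecules of the two sides at B3LYP-D3(BJ)/def2-SVP in the gas phase. Next stands a reaction energy of -17.6 kcal/mol in electronic energy between the separate, relaxed molecules of the two sides at ωB97X-D/6-311+G(d,p)//B3LYP-D3(BJ)/def2-SVP in the gas phase. The remaining level returns a reaction energy of -15.7 kcal/mol in electronic energy between the separate, relaxed molecules of the two sides at ωB97X-D/def2-TZVP//B3LYP-D3(BJ)/def2-SVP in the gas phase.

What remains is the size of each shift in the barrier against the level of the geometry. Set against B3LYP-D3(BJ)/def2-SVP, ωB97X-D/6-311+G(d,p)//B3LYP-D3(BJ)/def2-SVP raises the barrier, counted from the reactant at its lowest located minimum, by 4.7 kcal/mol, both in electronic energy in the gas phase. Set against B3LYP-D3(BJ)/def2-SVP, ωB97X-D/def2-TZVP//B3LYP-D3(BJ)/def2-SVP raises the barrier, counted from the reactant at its lowest located minimum, by 6.2 kcal/mol, both in electronic energy in the gas phase.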